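The bonds to be made and broken stand in the drawn reaction `C[Si](C)(C)O/[CH:8]=[CH:4]/[CH2:6][N:2]=[N+:5]=[N-:3]>>C[Si](C)(C)O[C@@H:8]([CH:4]=[CH2:6])[N:3]=[N+:5]=[N-:2]`: N3-C8 forms and N2-C6 breaks. As drawn, from left to right, this step is a [3,3]-sigmatropic shift of an allylic azide (Winstein rearrangement).

On the left stands an open chain of three carbons. C8 carries one hydrogen and the oxygen of the trimethylsilyloxy group, and it is joined to C4 by a double bond, drawn trans. C4 carries one hydrogen and is bound to C6, a methylene carbon, which holds the azide through N2. In that azide N5 is the central nitrogen, with a formal positive charge, and N3 is the terminal nitrogen, with a formal negative charge. On the right the azide stands at the other end of the chain. C8 now holds four different groups, namely hydrogen, the silyl ether oxygen, N3 and C4, and it is drawn as a stereocentre of one defined configuration. C4-C8 drops to a single bond, and C6-C4 rises to a double bond. C6 is now the terminal methylene of a vinyl group. N3 is the nitrogen bound to carbon, and N2 is the terminal nitrogen, bearing the formal negative charge.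

The geometries come from B3LYP-D3(BJ)/def2-SVP and stay the same at both levels; the comparison is of electronic energies in the gas phase; reaction energies are differences between the reactant and the product, each at its lowest located minimum. From M06-2X/def2-TZVP to ωB97M-V/def2-TZVP this step's reaction energy goes from 0.6 kcal/mol to -0.2 kcal/mol; the shift is -0.8 kcal/mol; the two levels give the reaction energy opposite signs. Among the 108 steps counted for this class, the same change of level shifts the reaction energy by -0.7 kcal/mol in the median, by -1.0 kcal/mol to -0.1 kcal/mol in eight of ten; this step, one of those counted, lies inside that span. For a further step of this class, take 0.7 kcal/mol off its reaction energy at M06-2X/def2-TZVP to estimate the one at ωB97M-V/def2-TZVP, usually to within 0.6 kcal/mol, as far as that span reaches from the median; the margin tells how well the one level can stand in for the other in this class, not how accurate either is. This step by the rule: 0.6 kcal/mol less 0.7 kcal/mol comes to -0.1 kcal/mol, where ωB97M-V/def2-TZVP gives -0.2 kcal/mol; the two values lie 0.1 kcal/mol apart, inside the margin.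

How often such an estimate holds was counted on some computed cases of the class; for further cases it may hold less often.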